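Question: how high is the barrier of the step `C[C:5](=[CH2:9])[C-:2](CC#N)[N+:4](C)=[CH2:6]>>C[C:5]1=[C:2](CC#N)[N:4](C)[CH2:6][CH2:9]1`, and how far does that number differ from level to level of theory?

The bond to be made is C6-C9, between the methylene carbon on N4 and the methylene end of the vinyl group on C5. As drawn, no bond breaks. N4-C6 drops to a single bond and C5-C9 drops to a single bond, while C2-C5 rises to a double bond. In the reactant, C2 carries the formal negative charge and N4 the positive one; the product `C[C:5]1=[C:2](CC#N)[N:4](C)[CH2:6][CH2:9]1` carries no formal charge. Its ring has five atoms: N4, C2, C5, C9 and C6. The methyl groups and the cyanomethyl group on C2 take no part in these changes.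

The step drawn here, read from left to right, is a 1,5-electrocyclisation of a C-vinyl azomethine ylide.

How high is the saddle point on the way to that ring, and how much energy does the closure release? The saddle point and the minima on both sides were optimised at B3LYP-D3(BJ)/def2-SVP, and each further level is a single point on those geometries.

What follows is electronic energy at B3LYP-D3(BJ)/def2-SVP in the gas phase, with each barrier counted from the reactant at its lowest located minimum, wherever nothing else is named.

For the closure of the new ring, the calculation gives a barrier that comes to 8.3 kcal/mol in electronic energy above the reactant at its lowest located minimum at B3LYP-D3(BJ)/def2-SVP in the gas phase. From reactant to product, the step has a reaction energy of -44.3 kcal/mol in electronic energy between the reactant and the product, each at its lowest located minimum at B3LYP-D3(BJ)/def2-SVP in the gas phase.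

What does PBE0-D3(BJ)/def2-SVP make of the same saddle point? The single points yield a barrier that comes to 7.5 kcal/mol in electronic energy above the reactant at its lowest located minimum at PBE0-D3(BJ)/def2-SVP//B3LYP-D3(BJ)/def2-SVP in the gas phase. For the two ends of the step, they yield a reaction energy of -50.3 kcal/mol in electronic energy between the reactant and the product, each at its lowest located minimum at PBE0-D3(BJ)/def2-SVP//B3LYP-D3(BJ)/def2-SVP in the gas phase. Going from B3LYP-D3(BJ)/def2-SVP to PBE0-D3(BJ)/def2-SVP//B3LYP-D3(BJ)/def2-SVP, in electronic energy in the gas phase, moves the barrier, counted from the reactant at its lowest located minimum, by 0.8 kcal/mol: the two values count as about the same.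

The remaining level is ωB97X-D/def2-SVP. Its single points place the saddle point at a barrier that comes to 7.6 kcal/mol in electronic energy above the reactant at its lowest located minimum at ωB97X-D/def2-SVP//B3LYP-D3(BJ)/def2-SVP in the gas phase. The two ends of the step stand at a reaction energy of -52.3 kcal/mol in electronic energy between the reactant and the product, each at its lowest located minimum at ωB97X-D/def2-SVP//B3LYP-D3(BJ)/def2-SVP in the gas phase. Going from B3LYP-D3(BJ)/def2-SVP to ωB97X-D/def2-SVP//B3LYP-D3(BJ)/def2-SVP, in electronic energy in the gas phase, moves the barrier, counted from the reactant at its lowest located minimum, by 0.7 kcal/mol: the two values count as about the same.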